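`Fc1c(F)c(F)c([N:5]=[N+:2]=[N-:8])c(F)c1F.O=[N+]([O-])[CH:1]=[CH2:4]`

Two bonds have to be made, N5-C4 and N8-C1, and none has to be broken, in the reaction `Fc1c(F)c(F)c([N:5]=[N+:2]=[N-:8])c(F)c1F.O=[N+]([O-])[CH:1]=[CH2:4]>>O=[N+]([O-])[C@@H:1]1[N:8]=[N:2][N:5](c2c(F)c(F)c(F)c(F)c2F)[CH2:4]1`. The left side holds two molecules. The azide is a chain of three nitrogens, N5, N2 and N8, with N2 in the middle and the pentafluorophenyl ring on N5, and N8 is the free terminal atom. The alkene has two carbons: C1 bears the nitro group and C4 is a methylene end. N5 and N8 are the two ends of the azide chain, and C4 and C1 are the two ends of the alkene. The drawn product links N5 to the methylene end and N8 to the carbon with the nitro group. C4-C1 drops to a single bond, and so does N5-N2. The product carries a five-membered ring of three nitrogens and two carbons, with the aryl group on one nitrogen and the nitro group on one carbon. In that ring C4 stands between N5 and C1. The step drawn here, read from left to right, is a 1,3-dipolar cycloaddition of an azide to an alkene.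

What stays open is the position of the transition state, its height and the progress of the new bonds there. Along the path, unless something else is named, barriers are counted from the complex of the two partners and given in electronic energy, in the gas phase, at B3LYP-D3(BJ)/def2-SVP. Throughout, charges are IAO charges and bond orders are Wiberg bond orders in the IAO basis. Where does the transition state lie? The transition state lies at 47% of the stretch of the path in which the bonds change. The bonds to look at there are N5-C4 and N8-C1: the point at 47% of the stretch of the path in which the bonds change has an electronic energy at B3LYP-D3(BJ)/def2-SVP in the gas phase of 17.5 kcal/mol above the complex of the two partners, with 2.04 Å for N5-C4 (bond order 0.38), 2.19 Å for N8-C1 (0.33). How high is the barrier? The calculation gives a barrier of 17.5 kcal/mol at B3LYP-D3(BJ)/def2-SVP in the gas phase, in electronic energy, above the complex of the two partners. Beside it stands a barrier of 20.7 kcal/mol at ωB97M-V/def2-TZVP//B3LYP-D3(BJ)/def2-SVP in the gas phase, in electronic energy, above the complex of the two partners. How far have the two forming bonds come at the transition state by bond order? The two forming bonds have made 36% of their change in bond order at the transition state, on average: by that measure (under 40% early, over 60% late) it is early; where it lies on the way, in per cent of the stretch, is another measure. Along the whole path, the path has a single stage.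

What lengths do N5-C4 and N8-C1 reach toward the close of the stretch? The point at 97% of the stretch of the path in which the bonds change has an electronic energy at B3LYP-D3(BJ)/def2-SVP in the gas phase of 10.8 kcal/mol below the complex of the two partners, with 1.54 Å for N5-C4 (bond order 0.91), 1.62 Å for N8-C1 (0.90). From the point at 97% of that stretch the energy has 6.5 kcal/mol yet to fall to the minimum at the product end of the path. The step as a whole comes to a reaction energy of -17.3 kcal/mol at B3LYP-D3(BJ)/def2-SVP in the gas phase, in electronic energy, between the minima at the two ends of the path.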